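What stands at the atoms that react? The reaction as drawn is `O=c1o[cH:1][c:6](C(F)(F)F)[cH:5][cH:8]1.CS[C:3]#[CH:9]>>CS[C:3]1=[CH:9][C@@H:1]2OC(=O)[C@H:8]1[CH:5]=[C:6]2C(F)(F)F`. The ring of `O=c1o[cH:1][c:6](C(F)(F)F)[cH:5][cH:8]1` holds six atoms, five of carbon and one of oxygen. In it, C1 carries a hydrogen and is bonded to the ring oxygen, and the trifluoromethyl group sits next to it on C6. C8 carries a hydrogen and stands next to the carbonyl carbon of the ring. The partner, `CS[C:3]#[CH:9]`, has a triple bond between C3 and C9: C3 bears the methylthio group through its sulfur, and C9 is the terminal carbon with its hydrogen.

The step drawn here, read from left to right, is a Diels-Alder reaction of a 2-pyrone with an alkyne.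

What stands on the other side? There is one molecule, `CS[C:3]1=[CH:9][C@@H:1]2OC(=O)[C@H:8]1[CH:5]=[C:6]2C(F)(F)F`. It is bicyclic: a carbocycle of six atoms is spanned by a bridge of two atoms, the oxygen and the carbonyl carbon of the cyclic ester.

Which bonds are new? Two bonds form. C8-C3 joins C8 to the carbon that bears sulfur, and C1-C9 joins C1 to the carbon that bears hydrogen. C1 and C8 are now the two bridgeheads, each drawn as a stereocentre.

Which bonds are gone? No bond between two atoms breaks in the drawing; the changes lie in bond orders. C8-C5 drops to a single bond, and so does C6-C1. C5-C6 rises to a double bond, which places the trifluoromethyl group on an alkene carbon. C3-C9 drops from a triple to a double bond, which places the methylthio group on an alkene carbon as well.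

Everything here is at B3LYP-D3(BJ)/def2-SVP in the gas phase, the geometries and harmonic frequencies too; throughout this class two molecules become one; the two reaction energies told here are taken between the separate, relaxed molecules of the two sides, as the product side's energy less the reactant side's; 298.15 K, every species an ideal gas at 1 atm.

In electronic energy the reaction energy is -42.2 kcal/mol, in free energy -23.6 kcal/mol: this step's correction comes to +18.6 kcal/mol.

Two molecules end as one, so free motion has turned into vibration: the entropy term alone comes to +15.3 kcal/mol; zero-point energy and thermal enthalpy make up the other +3.3 kcal/mol of the correction.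

Taking every class together, over 22,021 computed steps in which two molecules become one, none larger than 28 non-hydrogen atoms, the correction has a median of +18.1 kcal/mol, and four in five lie between +16.1 kcal/mol and +19.7 kcal/mol; where no class is known, add 18.1 kcal/mol to the electronic reaction energy and keep a margin of 2.0 kcal/mol. The margin is too narrow for some kinds of joining, though, whose correction is only about 15 kcal/mol.

The 389 steps counted for this class have their median correction at +18.1 kcal/mol, and four in five of the corrections lie between +16.6 kcal/mol and +18.9 kcal/mol; this step lies inside that range.

The reaction energy in free energy of a further step of this class is estimated by its electronic reaction energy plus 18.1 kcal/mol, the margin being 1.5 kcal/mol, that range's farthest reach from its median; the margins told here describe the correction's spread, not the reaction energy's accuracy.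

Worked on this step, the rule by the count of molecules gives -24.1 kcal/mol; computed: -23.6 kcal/mol; 0.5 kcal/mol apart, inside the count's margin of 2.0 kcal/mol.

The class's rule yields -42.2 kcal/mol plus 18.1 kcal/mol, that is -24.1 kcal/mol, and leaves 0.5 kcal/mol to the computed -23.6 kcal/mol: inside the class's margin of 1.5 kcal/mol; of the two rules neither lands nearer.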